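Read from the structures alone, chlorine in `ClC=[C:4]=[O:3]` sits on the unlabelled end carbon, which also bears a hydrogen and is double-bonded to C4; C4 in turn is double-bonded to O3. In `O=[C:1]=[CH:8]F`, fluorine sits directly on a reacting atom: C8 bears the fluorine and a hydrogen and is double-bonded to C1, whose second double bond runs to an unlabelled oxygen. The two molecules are chloroketene and fluoroketene, each a carbon, carbon, oxygen chain joined by two double bonds. They take part through different stretches of that chain. In chloroketene the reacting atoms are the central carbon C4 and its oxygen O3, and the chlorine-bearing carbon stands outside the change. In fluoroketene they are the central carbon C1 and the fluorine-bearing carbon C8, and the oxygen stands outside the change.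

In the reaction, C8-C4 forms, joining the fluorine-bearing carbon to the central carbon of chloroketene. C1-O3 forms, joining the central carbon of fluoroketene to the oxygen of chloroketene. In the same step, C8-C1 drops to a single bond, and C4-O3 drops to a single bond.

The product is `O=[C:1]1[O:3]/[C:4](=C\Cl)[C@@H:8]1F`. It holds a four-membered ring. The ring runs from C1 through O3, C4 and C8 back to C1. C1 keeps its unlabelled oxygen as a carbonyl oxygen, and with O3 it makes up a cyclic ester. Fluorine ends up on the ring at C8, which keeps its hydrogen, lies between C1 and C4, and is a stereocentre as drawn. Chlorine ends up outside the ring, on the carbon that keeps its hydrogen and its double bond to C4, and the drawing specifies the configuration of that double bond.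

This reaction's class has a card, which rests on 47 reactions of our own computing; each is, as drawn, a [2+2] cycloaddition of two ketenes to a 4-alkylidene beta-lactone (the diketene type), and has a path that joins its two ends; all of them pair two ketenes with at most one group each, and have a halogen as their varied group. The level is ωB97M-V/def2-TZVP//B3LYP-D3(BJ)/def2-SVP in the gas phase, the energies are electronic, and a barrier counts from the separated molecules. The card's barriers have a median of 13.7 kcal/mol; eight of ten lie between 9.3 kcal/mol and 18.6 kcal/mol. As an estimate for a member left out, the median of the others has a mean absolute error of 2.9 kcal/mol; for 40% of the members it lies within two kcal/mol. For this reaction the estimate, the median of the other members, is 13.8 kcal/mol. Computed for this reaction itself, the barrier is 9.8 kcal/mol. That lies inside the span of the card's middle eight tenths. The estimate came out 4.0 kcal/mol too high, a miss larger than the card's mean error of 2.9 kcal/mol. At the saddle point, C8-C4 measures 1.64 Å to 1.92 Å in eight of ten of the card's reactions, 1.78 Å by the card's estimate and 1.83 Å in the calculation; C1-O3 measures 2.35 Å to 2.60 Å in eight of ten of the card's reactions, 2.44 Å by the card's estimate and 2.73 Å in the calculation. The saddle point is early, judged by how far the bond changes have come.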